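`[H]/N=[C:5](\[N:9]=[C:8](\C)CC)[O:6]C`

As drawn, C5 bears three groups: a methoxy group through O6, an imino group with one hydrogen on its nitrogen, and N9. N9 is joined by a double bond to C8, and C8 bears a methyl group and an ethyl group. The step as drawn is `[H]/N=[C:5](\[N:9]=[C:8](\C)CC)[O:6]C>>CC[C:8](C)([N:9]=[C:5]=N)[O:6]C`.

A carbon-oxygen bond forms, a carbon-oxygen bond breaks, a carbon-nitrogen single bond becomes a double bond and a carbon-nitrogen double bond becomes a single bond: this step and the other members of its class, steps that start from one molecule, taken from a public data set and computed anew, share this pattern of bonds. Membership goes by the changing bonds and by which of them share an atom, not by what else the molecule bears; the largest member has 9 non-hydrogen atoms.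

What is the reactant? It is one open chain with no ring as drawn. N9 bridges C5 and C8, and O6 is linked to C8 only through C5 and N9.

Which bonds change, and between which atoms? C8-O6 forms and C5-O6 breaks, so the methoxy group stands on C8 in the product. C8-N9 drops to a single bond, and C5-N9 rises to a double bond.

What do the reacting atoms make at the saddle point? There C5, N9, C8 and O6 form a ring of four atoms.

What is new in the product? C8 now bears four single bonds, to O6, N9, the methyl group and the ethyl group. C5 now bears no oxygen and stands between two carbon-nitrogen double bonds, one to N9 and one to the nitrogen of the imino group.

In this class one molecule passes through the saddle point; its barriers here are measured from the minimum at the reactant end of the path, at B3LYP-D3(BJ)/def2-SVP, on that level's own geometries and harmonic frequencies, the gas ideal at 1 atm, 298.15 K. A free energy of activation holds more than the electronic barrier: the changes in zero-point energy and thermal enthalpy, and the entropy change times minus the temperature. This step's barrier goes from 49.4 kcal/mol in electronic energy to 48.4 kcal/mol in free energy: by -1.0 kcal/mol. Among 66 steps of this class the correction runs from -2.9 kcal/mol to -0.5 kcal/mol in four cases of five, with -1.5 kcal/mol as its median; the step told here lies inside that range. An estimate for a further step of the class: its electronic barrier with 1.5 kcal/mol taken off, give or take 1.4 kcal/mol; at least four counted steps in five bear that out. 49.4 kcal/mol less 1.5 kcal/mol leaves 47.9 kcal/mol; computed: 48.4 kcal/mol; the gap, 0.5 kcal/mol, lies inside the margin.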